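`COC[C@@H:9]1[C:1](=O)[CH:2]=[C:5]1OC`

Start with what hangs on the ring. The drawn reactant holds a four-membered ring of carbon atoms. C9 is the saturated ring carbon and carries a hydrogen and a methoxymethyl group. C1, its neighbour in the ring, is the carbonyl carbon. C2 carries a single hydrogen and is joined by the ring double bond to C5. C5 carries a methoxy group and is also bonded to C9.

What do the two sides of the step say? The step as drawn is `COC[C@@H:9]1[C:1](=O)[CH:2]=[C:5]1OC>>COC/[CH:9]=[C:5](\OC)[CH:2]=[C:1]=O`. Reading one side against the other, C1-C9 breaks. C1-C2 rises to a double bond, C5-C9 rises to a double bond, and C2-C5 drops to a single bond. The methoxy group stays on C5 and the methoxymethyl group stays on C9.

The step drawn here, read from left to right, is an electrocyclic ring opening of a cyclobutenone to a vinylketene.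

What could be said from the structures alone? The forecaster pictured a single concerted motion, with the C1-C9 distance growing as the pi system delocalised over the four carbons. It reasoned that no intermediate and no second event would appear, and it concluded that one transition state would carry the whole path.

And the height of the barrier? The forecaster thought that the substituents would set it. It reasoned that the methoxy group on C5 would stabilise the closed reactant through conjugation with the carbonyl at C1. It argued that this conjugation would be partly given up on the way to the transition state, and it judged that the barrier would be pushed upward by that loss. The forecaster assumed that the relief of opening the ring would work against that loss, and it concluded that the barrier would lie where the two balance.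

Where on the path would the transition state sit? The forecaster reasoned that the reaction would be close to thermoneutral, and it concluded that the transition state would be central.

Now to the calculation. To read its numbers, what follows is electronic energy at B3LYP-D3(BJ)/def2-SVP in the gas phase wherever nothing else is named, with each barrier counted from the minimum at the reactant end of the path. For the bonds, by bond order is meant the Wiberg bond order in the IAO basis, by charge the IAO charge.

Where do the atoms stand near the start of the stretch in which the bonds change? The bond to look at is C1-C9, the ring bond that has to go. 4% into the stretch of the path in which the bonds change, the electronic energy at B3LYP-D3(BJ)/def2-SVP in the gas phase stands at 10.1 kcal/mol above the minimum at the reactant end of the path; C1-C9 is 1.66 Å long (bond order 0.85).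

Where does the energy reach its summit on this stretch? The transition state lies at 56% of the stretch of the path in which the bonds change. And the ring bond? C1-C9 is half changed at 50% of that stretch.

How high is that transition state? The climb comes out as a 24.1 kcal/mol barrier in electronic energy above the minimum at the reactant end of the path at B3LYP-D3(BJ)/def2-SVP in the gas phase. Beside it stands a 26.9 kcal/mol barrier in electronic energy above the minimum at the reactant end of the path at ωB97M-V/def2-TZVP//B3LYP-D3(BJ)/def2-SVP in the gas phase. The blind forecast of 31.0 kcal/mol for the barrier in electronic energy above the minimum at the reactant end of the path at B3LYP-D3(BJ)/def2-SVP in the gas phase was 6.9 kcal/mol too high. For the place of the saddle point, the blind forecast that the transition state would be central holds: judged by how far the bond changes have come, the transition state is central. As to the shape of the path, the forecast that the path would run in one stage holds: the path runs in one stage.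

What is left behind the summit? The ring bond is again the thing to watch. 76% into the stretch of the path in which the bonds change, the electronic energy at B3LYP-D3(BJ)/def2-SVP in the gas phase stands at 20.6 kcal/mol above the minimum at the reactant end of the path; C1-C9 is 2.37 Å long (bond order 0.18). At 76% of that stretch the path is not yet at its end: the energy there lies 14.1 kcal/mol above the minimum at the product end of the path. The calculation finds a reaction energy in electronic energy between the minima at the two ends of the path at B3LYP-D3(BJ)/def2-SVP in the gas phase that comes to 6.5 kcal/mol. At this level, and between these minima, the reaction lies further uphill than the forecaster's guess of close to thermoneutral.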